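`[CH2:7]=[S+:5][O-:6].c1cc(C[C:2]#[CH:9])co1`

Start with the ring of five atoms in which the bonds change: C7, S5, O6, C2 and C9. You can find all five in the reaction as drawn: `[CH2:7]=[S+:5][O-:6].c1cc(C[C:2]#[CH:9])co1>>c1cc(C[C:2]2=[CH:9][CH2:7][S:5][O:6]2)co1`. As drawn, from left to right, this step is a 1,3-dipolar cycloaddition of a sulfine (a thiocarbonyl oxide) to an alkyne.

Take the left-hand partner, `[CH2:7]=[S+:5][O-:6]`. C7 is a methylene carbon joined to S5, and S5 carries O6, with a formal plus charge on sulfur and a formal minus charge on oxygen. Now look at the other partner, `c1cc(C[C:2]#[CH:9])co1`. C9 is the terminal alkyne carbon, and C2, its neighbour across the triple bond, carries the methylene link to the furan ring. On the right of the arrow you see `c1cc(C[C:2]2=[CH:9][CH2:7][S:5][O:6]2)co1`, with a five-membered ring. Two bonds form: C7-C9 joins the methylene carbon to the terminal alkyne carbon, and O6-C2 joins the oxygen to the carbon with the side chain. C7-S5 drops to a single bond. C9-C2 is drawn triple on the left and double on the right.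

Before we walk along the path, note that here the level is B3LYP-D3(BJ)/def2-SVP in the gas phase, energies are told in electronic energy and a barrier is measured from the complex of the two partners, save where something else is named. Also, by bond order is meant the Wiberg bond order in the IAO basis, by charge the IAO charge.

Look at C7 and C9, and at O6 and C2, the two pairs of atoms that have to join. 3% of the way along the stretch of the path in which the bonds change, the electronic energy at B3LYP-D3(BJ)/def2-SVP in the gas phase lies 8.2 kcal/mol above the complex of the two partners; C7-C9 measures 2.58 Å (bond order 0.07), O6-C2 measures 2.57 Å (0.06).

Where does the transition state lie? The transition state is reached at 31% of the stretch of the path in which the bonds change. How high is the barrier there? The calculation gives a 15.8 kcal/mol barrier at B3LYP-D3(BJ)/def2-SVP in the gas phase, in electronic energy, above the complex of the two partners. Right beside it stands a 23.7 kcal/mol barrier at ωB97M-V/def2-TZVP//B3LYP-D3(BJ)/def2-SVP in the gas phase, in electronic energy, above the complex of the two partners.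

How far have the two forming bonds come at that point? At the transition state the two forming bonds stand, on average, at 29% of their change in bond order; under 40% counts as early and over 60% as late, so it is early; the per cent of the stretch measures something else, the place on the way. Which of them has come further? C7-C9 is further along than O6-C2 at the transition state.

Do C7-C9 and O6-C2 change together or one after the other? Along the path O6-C2 lags behind C7-C9. Each bond has its own place on the stretch. C7-C9 reaches half of its change at 38% of the stretch of the path in which the bonds change, and O6-C2 reaches half of its change at 57% of that stretch.

Now come back to C7 and C9, and to O6 and C2, beyond the transition state. 74% of the way along the stretch of the path in which the bonds change, the electronic energy at B3LYP-D3(BJ)/def2-SVP in the gas phase lies 17.8 kcal/mol below the complex of the two partners; C7-C9 measures 1.58 Å (bond order 0.96), O6-C2 measures 1.88 Å (0.72). From the point at 74% of that stretch the energy has 44.8 kcal/mol yet to fall to the minimum at the product end of the path. Over the whole step you have a reaction energy of -62.6 kcal/mol at B3LYP-D3(BJ)/def2-SVP in the gas phase, in electronic energy, between the minima at the two ends of the path. The def2-SVP basis is too small for the bonds of oxidised sulfur. This step's reaction energy is better taken from ωB97M-V/def2-TZVP, which on the same geometries gives -51.4 kcal/mol.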